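Bonds to make and break, read off `CN(C)C(=O)C[CH2:9][C:8](=O)[CH:4]=[N+:7]=[N-:2]>>CN(C)C(=O)C[CH2:9][CH:4]=[C:8]=O.[N:7]#[N:2]`: C9-C4 forms, C9-C8 breaks, C4-N7 breaks. As drawn, from left to right, this step is a Wolff rearrangement.

The reactant is one open chain. At one end sits the dimethylamide group: a nitrogen carrying two methyl groups, bonded to a carbonyl carbon. Two methylene groups link that carbonyl carbon to C8, and C9 is the one bonded to C8. C8 is a ketone carbon with three neighbours as drawn: its oxygen, C9 and C4. C4 bears one hydrogen and the diazo group, which makes the molecule a diazo ketone. The diazo group is drawn as a chain of double bonds, C4 to N7 and N7 to N2, with a formal plus on N7 and a formal minus on N2.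

Now the changes. C9 has C8 as its carbon partner in the reactant and C4 in the product, and it remains a methylene. C4-N7 breaks, which removes N7 and N2 from the chain as dinitrogen. C8-C4, drawn single in the reactant, rises to a double bond.

What is new in the organic product is that double bond, which makes the molecule a ketene. C8 now has two neighbours and two double bonds, one to C4 and one to its oxygen, while C4 bears its hydrogen and C9. The dimethylamide group and the methylene beside it are drawn the same on both sides. The second product is dinitrogen, where N7-N2 is drawn as a triple bond and the two formal charges of the diazo group are gone.

In this class one molecule passes through the saddle point; level, geometries and harmonic frequencies: B3LYP-D3(BJ)/def2-SVP; an ideal gas, 298.15 K, 1 atm; barriers count from the reactant at its lowest located minimum. A Gibbs free energy of activation adds to the electronic barrier the changes in zero-point energy, thermal enthalpy and, times minus the temperature, entropy. This reaction's barrier: 43.0 kcal/mol in electronic energy, 38.4 kcal/mol in free energy; the correction is -4.6 kcal/mol. The entropy term alone comes to -1.7 kcal/mol: a single molecule keeps its translation and nearly all its rotation on the way to the saddle point. Over 104 counted reactions of the class: a median of -4.9 kcal/mol, -5.6 kcal/mol to -3.6 kcal/mol for four in five; here it lies inside that range. Among these reactions a correction of -4.9 kcal/mol brought the electronic barrier to the one in free energy, within a margin of 1.3 kcal/mol, in at least four cases in five. 43.0 kcal/mol less 4.9 kcal/mol leaves 38.1 kcal/mol; computed: 38.4 kcal/mol; the gap, 0.3 kcal/mol, lies inside the margin. This step's electronic barrier is better taken from ωB97M-V/def2-TZVP, which on the same geometries gives 32.9 kcal/mol.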